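The forecaster could see the structures and the bonds that change, and it could see no number from the calculation. The reaction as drawn runs `CN(C)C(=O)[CH:7]=[N+:9]=[N-:3].COCC[C:1]#[CH:5]>>COCC[C:1]1=[CH:5][N:3]=[N:9][C@H:7]1C(=O)N(C)C`. The step drawn here, read from left to right, is a 1,3-dipolar cycloaddition of a diazo compound to an alkyne. Partner A is `CN(C)C(=O)[CH:7]=[N+:9]=[N-:3]`, which bears N3, C7 and N9, and partner B is `[CH:5]#[C:1]CCOC`, which bears C1 and C5.

Reading the drawing, partner A carries the dimethylamide group on C7, and N9 stands between C7 and N3. Partner B carries the methoxyethyl chain on C1, while C5 is the open end of the triple bond and bears only a hydrogen. Two bonds form, C7-C1 and N3-C5, and they close a five-membered ring made of C1, C5, N3, N9 and C7. C7-N9 drops to a single bond, and C1-C5 ends up as a double bond.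

The forecaster pictured C7 and N3 adding across the triple bond in one concerted event. The forecaster reasoned that the dimethylamide group would lower the filled frontier orbital of partner A. The forecaster reasoned that this would be the orbital partner A uses to attack the alkyne. The forecaster judged that the chain on partner B would neither push nor pull on the triple bond. The forecaster expected a mismatch from these two points. The forecaster expected the methoxyethyl chain to add some cost at C1. The forecaster concluded that the mismatch and this cost would set the barrier.

The forecaster turned next to the two new bonds. The forecaster reasoned that C7-C1 would join the more nucleophilic end of the dipole to the more polarizable alkyne carbon. The forecaster concluded that this bond would be the more advanced one at the transition state, and that N3-C5 would trail it. The forecaster assumed that both distances would still be above their final values. The alkyne should be only slightly bent at that point. The forecaster concluded that the transition state would sit near the middle of the path.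

Now the calculation, beginning with the frontier orbitals of the separate molecules. Partner A has the HOMO of partner A at -6.5 eV at B3LYP-D3(BJ)/def2-SVP and the LUMO of partner A at -1.9 eV at B3LYP-D3(BJ)/def2-SVP. Partner B has the HOMO of partner B at -7.0 eV at B3LYP-D3(BJ)/def2-SVP and the LUMO of partner B at 1.0 eV at B3LYP-D3(BJ)/def2-SVP. These orbitals can pair up in two ways. The gap from the HOMO of partner B to the LUMO of partner A at B3LYP-D3(BJ)/def2-SVP, 5.1 eV, is smaller than the gap from the HOMO of partner A to the LUMO of partner B at B3LYP-D3(BJ)/def2-SVP, 7.5 eV.

Then the energy. Unless the sentence names something else, read every energy as free energy (harmonic, 1 M) at ωB97M-V/def2-TZVP on geometries from B3LYP-D3(BJ)/def2-SVP in the gas phase and every barrier as measured from the complex of the two partners. What does each partner pay to reach the shape it has at the transition state? The electronic distortion energy of partner B at B3LYP-D3(BJ)/def2-SVP in the gas phase, 12.1 kcal/mol, is smaller than that of partner A, 23.7 kcal/mol. The return from the meeting of the two bent molecules is an electronic interaction energy of -20.1 kcal/mol between the two distorted partners at the transition state at B3LYP-D3(BJ)/def2-SVP in the gas phase. The 23.7 kcal/mol of electronic energy to distort partner A, the 12.1 kcal/mol of electronic energy to distort partner B and the electronic interaction energy of -20.1 kcal/mol between them add up to the barrier of 15.7 kcal/mol in electronic energy above the separated molecules at B3LYP-D3(BJ)/def2-SVP in the gas phase. On the free-energy side stands a barrier that comes to 24.7 kcal/mol in free energy (harmonic, 1 M) above the complex of the two partners at ωB97M-V/def2-TZVP//B3LYP-D3(BJ)/def2-SVP in the gas phase. The blind forecast of 23.0 kcal/mol for the barrier in free energy (harmonic, 1 M) above the complex of the two partners at ωB97M-V/def2-TZVP//B3LYP-D3(BJ)/def2-SVP in the gas phase was 1.7 kcal/mol too low, which counts as a hit. The whole step ends with a reaction energy of -41.1 kcal/mol in free energy (harmonic, 1 M) between the minima at the two ends of the path at ωB97M-V/def2-TZVP//B3LYP-D3(BJ)/def2-SVP in the gas phase.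

Next comes the geometry of the saddle point. In this transition state the amide carbonyl group is s-trans to the C7-N9 double bond, and the reacting atoms form a ring of five atoms. The optimised structure has a C7-C1 distance of 2.26 Å at the transition state. The forecast of 2.25 Å for C7-C1 was 0.01 Å too short, which counts as a hit. Across the ring, the second contact shows an N3-C5 distance of 2.24 Å. The forecast of 2.40 Å for N3-C5 was 0.16 Å too long. The finished ring has a C7-C1 distance of 1.50 Å at the product end of the path and an N3-C5 distance of 1.42 Å.

How far have the bonds come at the saddle point? Bond orders are Wiberg bond orders in the IAO basis and charges are IAO charges, at B3LYP-D3(BJ)/def2-SVP. The two new bonds stand at a C7-C1 bond order of 0.30 at the transition state and an N3-C5 bond order of 0.30. The bonds of the starting molecules stand at a C7-N9 bond order of 1.27, a C1-C5 bond order of 2.53 and an N9-N3 bond order of 2.28. Charge shifts between the molecules as well: partner A has given up 0.05 e of charge at the transition state, and partner B has taken up 0.05 e of charge at the transition state. The path has a single stage. C7-C1 and N3-C5 are about equally far along at the transition state. C7-C1 has made 30% of its change in bond order at the transition state, and N3-C5 has made 26% of its change in bond order. The two forming bonds have made 28% of their change in bond order on average. The blind forecast that the transition state would be central does not hold: this is an early transition state.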